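For the step `CC(C)C(C)(C)O[C-:4]=[NH2+:6].[CH4:5]>>CC(C)C(C)(C)O[CH:4]([NH2:6])[CH3:5]`, how high is the barrier, how far does it depend on the kind of calculation, and what is to be allowed for on a next step of its class?

C4-H5 and C4-C5 have to form, C5-H5 has to break, and C4-N6 drops to a single bond. By its class are meant the steps of two public data sets, computed anew, that share its pattern of bonds formed, broken and changed in order between the same elements.

One reactant, `CC(C)C(C)(C)O[C-:4]=[NH2+:6]`, is drawn with a negative formal charge on C4 and a positive formal charge on N6, and a double bond joins these two atoms. The two formal charges cancel, and the molecule carries no net charge. N6 bears two hydrogens. C4 bears no hydrogen; its one further neighbour is an unlabelled oxygen. That oxygen links C4 to a carbon that carries two methyl groups and an isopropyl group and bears no hydrogen. None of the bonds of this oxygen changes in the step, and the alkyl group beyond it stays as drawn.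

The other reactant, `[CH4:5]`, is methane: C5 carries H5 and three further hydrogens, each by a single bond. The four carbon-hydrogen bonds are alike as drawn, and the label H5 marks the hydrogen that moves to C4. C4 is an end of three of the four changing bonds: C4-H5, C4-C5 and C4-N6. C5-H5 is the fourth.

The saddle point holds a ring of three of the four named atoms, C4, C5 and H5, and C4-N6, a bond that changes, lies outside it.

In the product, `CC(C)C(C)(C)O[CH:4]([NH2:6])[CH3:5]`, the new bonds are C4-H5 and C4-C5: C4 now bears the former H5, the methyl group of C5, an amino group at N6 and the oxygen, all by single bonds, and both formal charges are gone.

Both barriers are electronic energies in the gas phase, counted from the separated molecules, on geometries from B3LYP-D3(BJ)/def2-SVP. This step's barrier is 46.9 kcal/mol at B3LYP/def2-SVP and 41.8 kcal/mol at B3LYP-D3(BJ)/def2-SVP: it moves by -5.1 kcal/mol. The 48 steps of its class computed alike show -4.5 kcal/mol in the median for that change, eight of ten between -6.2 kcal/mol and -3.6 kcal/mol: this step lies inside that span. A next step of this class computed alike: its barrier at B3LYP/def2-SVP plus the class's median, give or take 1.7 kcal/mol, is what to expect at B3LYP-D3(BJ)/def2-SVP: it held in eight of ten or more of these steps. For this step too the sum came within the allowance: 42.4 kcal/mol, 0.6 kcal/mol from its barrier at B3LYP-D3(BJ)/def2-SVP; taken as it is, the barrier at B3LYP/def2-SVP misses that at B3LYP-D3(BJ)/def2-SVP by 5.1 kcal/mol; this step is itself among the 48 steps counted.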